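Start with what is drawn. The first partner is `CC/[N:5]=[N+:9](\C)[N-:8]C(C)=O`, a chain of three nitrogens. N5 at one end carries an ethyl group, the middle atom N9 carries a methyl group and a formal plus charge, and N8 at the other end carries an acetyl group and a formal minus charge. The second partner is `Br[C:7]#[CH:6]`, an alkyne with bromine on C7 and a plain hydrogen on C6.

The two ends of the nitrogen chain have to bond to the two alkyne carbons, and a five-membered ring closes. Two bonds form on either path, and the fork lies in which carbon goes to which nitrogen. Path 1 is `CC/[N:5]=[N+:9](\C)[N-:8]C(C)=O.Br[C:7]#[CH:6]>>CC[N:5]1[N:9](C)[N:8](C(C)=O)[C:7](Br)=[CH:6]1`: N5-C6 forms and N8-C7 forms, and the bromine comes to sit on the ring carbon beside the acetyl-bearing N8. Path 2 is `CC/[N:5]=[N+:9](\C)[N-:8]C(C)=O.Br[C:7]#[CH:6]>>CC[N:5]1[N:9](C)[N:8](C(C)=O)[CH:6]=[C:7]1Br`: N5-C7 forms and N8-C6 forms, and the bromine comes to sit on the ring carbon beside the ethyl-bearing N5. On both paths N5-N9 drops to a single bond, and the two alkyne carbons end up joined by a double bond.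

The forecaster reasoned that N8 would be the nucleophilic end of the chain and N5 the electrophilic end. The forecaster thought that the bromine would leave C7 electron-poor and C6 electron-rich. The forecaster argued that path 1 would join N8 to C7 and N5 to C6 as matched pairs. Path 2 would then pair like with like, which should weaken the main orbital interaction. The forecaster judged that the groups beside the bromine would be too alike in effect to overturn this. The forecaster expected that path 1 would have the lower barrier, and it guessed a figure for the gap as well.

What follows is electronic energy at ωB97M-V/def2-TZVP on geometries from B3LYP-D3(BJ)/def2-SVP in the gas phase wherever nothing else is named, with each barrier counted from the separated molecules. As for the barriers, the blind forecast that path 1 would have the lower barrier holds: the barrier in electronic energy above the separated molecules at ωB97M-V/def2-TZVP//B3LYP-D3(BJ)/def2-SVP in the gas phase on path 1, 12.2 kcal/mol, is lower than that on path 2, 13.6 kcal/mol. The blind forecast of 2.0 kcal/mol for the gap by which path 1 would lie below the other, both barriers taken in electronic energy above the separated molecules at ωB97M-V/def2-TZVP//B3LYP-D3(BJ)/def2-SVP in the gas phase, came out 0.6 kcal/mol too large, which counts as a hit.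

Next, the two saddle points. The bond orders are of Wiberg's kind, in the IAO basis and the charges are IAO charges, at B3LYP-D3(BJ)/def2-SVP. How far have the new bonds come there? The transition state is early in both paths. N5-C6 has made 31% of its change in bond order at the transition state of path 1, and N8-C7 has made 25% of its change in bond order. For the rival ring closure, N5-C7 has made 24% of its change in bond order at the transition state of path 2, and N8-C6 has made 28% of its change in bond order.

Now the verdict on the two paths. Path 1 is favoured over path 2, of the paths computed: the barrier in electronic energy above the separated molecules at ωB97M-V/def2-TZVP//B3LYP-D3(BJ)/def2-SVP in the gas phase of path 1 lies 1.4 kcal/mol below that of path 2. The levels tried do not all name the same path. Another level is worth a look here, the one used for the geometries. The barrier in electronic energy above the separated molecules at B3LYP-D3(BJ)/def2-SVP in the gas phase on path 2, 6.9 kcal/mol, and that on path 1, 6.9 kcal/mol, are about the same.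

Then the ring products, each counted against the same pair of starting molecules. The reaction energy in electronic energy between the separate, relaxed molecules of the two sides at ωB97M-V/def2-TZVP//B3LYP-D3(BJ)/def2-SVP in the gas phase on path 1, -67.2 kcal/mol, is higher than that on path 2, -70.0 kcal/mol.

That leaves the charges at the two saddle points, taken atom by atom along the new ring. At the ethyl-bearing end of the chain, the charge on N5 at the transition state of path 2, -0.17 e, and that at the transition state of path 1, -0.18 e, are about the same. The alkyne carbons C6 and C7 carry -0.21 e on C6 at the transition state of path 1 and -0.19 e on C7. The rival saddle point shows -0.18 e on C6 at the transition state of path 2 on C6 and -0.21 e on C7 on C7. At the acetyl-bearing end of the chain, the charge on N8 at the transition state of path 2, -0.23 e, is more positive than that at the transition state of path 1, -0.29 e. Which charge goes with the barrier in this pair?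

In this pair the lower barrier in electronic energy above the separated molecules at ωB97M-V/def2-TZVP//B3LYP-D3(BJ)/def2-SVP in the gas phase goes with the more negative charge on N8 at the transition state.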